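Of all the bonds that change in this step, which one moves out in front? Here is the step, with labels on the reacting atoms: `c1coc([C:2]2([N+:8](=[O:5])[O-:6])CC[CH2:9]2)c1>>[O:5]=[N:8][OH:6].c1coc([C:2]2=[CH:9]CC2)c1`.

As drawn, from left to right, this step is a five-centre loss of nitrous acid from a nitroalkane.

Read the left side with me. The saturated ring has four atoms. C2 carries the furan ring and the nitro group, whose nitrogen is N8, and its ring neighbour C9 holds H9. What has to change? H9-O6 forms, while H9-C9 and C2-N8 break, and C9-C2 rises to a double bond. You therefore have a hydrogen crossing from carbon to oxygen and a nitrogen parting from carbon. Is the nitrogen still firmly attached while the hydrogen crosses, or has it already moved off?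

Begin with the distances. The path opens with an H9-C9 distance of 1.10 Å at the reactant end of the path and a C2-N8 distance of 1.55 Å. The next structure to look at has 1.32 Å for H9-O6 and 1.30 Å for H9-C9 and 2.47 Å for C2-N8 at the transition state.

How far has each bond come? A word on terms: bond orders are Wiberg bond orders in the IAO basis and charges are IAO charges, at B3LYP-D3(BJ)/def2-SVP. Take the bond to nitrogen: C2-N8 stands at 84% of its change in bond order at the transition state. On the hydrogen's side, H9-C9 stands at 50% of its change in bond order, and H9-O6 stands at 46% of its change in bond order. Now you can answer the opening question: along the path H9-C9 lags behind C2-N8. And on the oxygen side? Along the path C2-N8 changes before H9-O6. As for the two bonds at H9, along the path H9-C9 and H9-O6 change together. What about the new double bond? The calculation has a bond order of 1.30 for C9-C2 at the transition state.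

Does charge move as well? Look at the hydrogen in transit: the calculation has H9 with a charge of 0.15 e at the reactant end of the path and H9 with a charge of 0.27 e at the transition state. For the nitrogen you get N8 with a charge of 0.54 e at the reactant end of the path and N8 with a charge of 0.24 e at the transition state.

Where does this structure lie between the two ends? The saddle point is late, and the path runs in one stage. Averaged over the bonds, the three forming and breaking bonds have made 60% of their change in bond order on average at the transition state.

How high is the climb? One convention comes in here: unless something else is named, an energy here is an electronic energy with zero-point energy at ωB97M-V/def2-TZVP on geometries from B3LYP-D3(BJ)/def2-SVP in the gas phase and a barrier is counted from the minimum at the reactant end of the path. For this step the calculation gives a 39.6 kcal/mol barrier in electronic energy with zero-point energy above the minimum at the reactant end of the path at ωB97M-V/def2-TZVP//B3LYP-D3(BJ)/def2-SVP in the gas phase.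

And where does the step end? It finishes with a reaction energy that comes to 11.0 kcal/mol in electronic energy with zero-point energy between the minima at the two ends of the path at ωB97M-V/def2-TZVP//B3LYP-D3(BJ)/def2-SVP in the gas phase.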